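The forecaster's first thought on seeing `C=CC[N:9]=[N+:5]=[N-:1].Fc1cc(F)cc(C[C:3]#[CH:6])c1>>C=CC[n:9]1[n:5][n:1][c:3](Cc2cc(F)cc(F)c2)[cH:6]1` was that neither molecule should carry a strongly activating group. The step drawn here, read from left to right, is a 1,3-dipolar cycloaddition of an azide to an alkyne. Partner A is `C=CC[N:9]=[N+:5]=[N-:1]`, which bears N1, N5 and N9, and partner B is `[CH:6]#[C:3]Cc1cc(F)cc(F)c1`, which bears C3 and C6. Read off the drawing, N9 bears the allyl group and N1 is the terminal nitrogen of the azide. C6 is the alkyne carbon with the hydrogen, and C3 is the alkyne carbon with the difluorobenzyl group. Two bonds form, N9-C6 and N1-C3, and the product is a ring of five atoms that holds the three nitrogens and the two alkyne carbons.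

The forecaster reasoned that the allyl and difluorobenzyl groups were simple linkers that would leave the triple bond unpolarized. It reasoned that two such partners could pair no strong donor end with a strong acceptor end. The barrier should then lie in the range of unactivated thermal cycloadditions. The forecaster expected N1-C3 to be the longer and less developed bond because C3 carries the benzyl substituent. It expected N9-C6 at the terminal carbon to be somewhat shorter. The forecaster assumed that both new bonds would still be short of their final lengths and that the azide would bend noticeably. The forecaster judged that the transition state would be central, roughly midway along the path.

Now the calculation, starting with the geometry. The optimised transition state has an N9-C6 distance of 2.17 Å at the transition state. The forecast of 2.17 Å for N9-C6 was exactly right, which counts as a hit. The second new bond comes next, and the same structure has an N1-C3 distance of 2.19 Å. As for that distance, the forecast of 2.30 Å for N1-C3 was 0.11 Å too long, which counts as a hit. Laid side by side, N9-C6 at the transition state, 2.17 Å, and N1-C3, 2.19 Å, are about the same. The finished ring has an N9-C6 distance of 1.36 Å at the product end of the path and an N1-C3 distance of 1.37 Å.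

How far have the bonds come at the saddle point? Charges are IAO charges and bond orders are Wiberg bond orders in the IAO basis, at B3LYP-D3(BJ)/def2-SVP. The two new contacts carry a bond order of 0.29 for N9-C6 at the transition state and a bond order of 0.29 for N1-C3. The azide and the triple bond answer with a bond order of 1.46 for N9-N5, a bond order of 2.12 for N5-N1 and a bond order of 2.54 for C6-C3. N9-C6 has covered 23% of the way to its product bond order, and N1-C3 has covered 22% of the way to its product bond order. On average the two forming bonds stand at 22% of their change in bond order. On the place of the saddle point along the path, the blind forecast that the transition state would be central does not hold: the transition state is early. At the transition state, N9-C6 and N1-C3 are about equally far along, with a synchronicity of 0.97 at the transition state. Along the path N9-C6 and N1-C3 change together, and the path has a single stage.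

Next come the four reacting atoms, each beside its own starting value. The calculation has a charge of -0.28 e on N9 at the reactant end of the path and then a charge of -0.20 e on N9 at the transition state. The other end of the azide shows a charge of -0.22 e on N1 at the reactant end of the path and then a charge of -0.17 e on N1 at the transition state. On the alkyne side there is a charge of -0.23 e on C6 at the reactant end of the path and then a charge of -0.20 e on C6 at the transition state. Its neighbour shows a charge of -0.02 e on C3 at the reactant end of the path and then a charge of -0.04 e on C3 at the transition state.

That leaves the energies. Unless the sentence names something else, read every energy as electronic energy at ωB97M-V/def2-TZVP on geometries from B3LYP-D3(BJ)/def2-SVP in the gas phase and every barrier as measured from the complex of the two partners. Reaching the saddle point costs each partner some energy. The electronic distortion energy of partner A at B3LYP-D3(BJ)/def2-SVP in the gas phase, 19.1 kcal/mol, is larger than that of partner B, 8.5 kcal/mol. Against that cost stands an electronic interaction energy of -14.5 kcal/mol between the two distorted partners at the transition state at B3LYP-D3(BJ)/def2-SVP in the gas phase. Over the whole step the computed result is a reaction energy of -70.7 kcal/mol between the minima at the two ends of the path, in electronic energy at ωB97M-V/def2-TZVP//B3LYP-D3(BJ)/def2-SVP in the gas phase. The climb itself comes with two figures. The first of them is a 13.0 kcal/mol barrier above the separated molecules, in electronic energy at B3LYP-D3(BJ)/def2-SVP in the gas phase. The second is a 24.2 kcal/mol barrier above the complex of the two partners, in electronic energy at ωB97M-V/def2-TZVP//B3LYP-D3(BJ)/def2-SVP in the gas phase. The blind forecast of 26.0 kcal/mol for the barrier in electronic energy above the complex of the two partners at ωB97M-V/def2-TZVP//B3LYP-D3(BJ)/def2-SVP in the gas phase was 1.8 kcal/mol too high, which counts as a hit.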